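A look at `CC(C)Cc1cn[c:2]([N:1]=[N+:3]=[N-:6])[n:4]c1>>CC(C)Cc1cn[c:2]2[n:1][n:3][n:6][n:4]2c1` goes straight to two atoms: the azide end N6 and the ring nitrogen N4. As drawn, from left to right, this step is an azide-tetrazole ring closure. C2 carries the azide chain, in the order N1, N3, N6, and stands between two ring nitrogens, one of them N4. The isobutyl group sits on the ring carbon across from C2. One new bond forms, N4-N6, and no bond breaks. The atoms C2, N1, N3, N6 and N4 then make up a five-membered ring that shares C2 and N4 with the six-membered ring.

The forecaster pictured N6 bending back toward N4. It reasoned that the lone pair on N4 would act as the nucleophilic end and that the electrophilic azide terminus would accept it. The forecaster thought the cumulated azide bonds would redistribute into the tetrazole. The electron-poor pyrimidine should lower the nucleophilicity of N4 and should make the closure somewhat harder. The same ring should stabilize the negative charge building up on the azide fragment in the transition state. The isobutyl group was thought to help slightly as a weak donor. From these effects the forecaster inferred a figure for the barrier. The forming bond should be well short of the separation in the reactant at the saddle point, and it should still be far from a normal ring bond. The forecaster reasoned that the azide would have to be strongly bent and the lone pair well aligned by then. Bond formation should be substantial there, while the tetrazole ring should not yet have its full stabilization. The forecaster concluded that the transition state would lie centrally between reactant and product.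

The calculation now takes up the same questions. Here the level is ωB97M-V/def2-TZVP//B3LYP-D3(BJ)/def2-SVP in the gas phase, energies are told in electronic energy and a barrier is measured from the reactant at its lowest located minimum, save where something else is named. The path has a single stage, and the saddle point on it carries a single imaginary frequency of 311i cm-1. For the two ends of that path, the computed energies give a reaction energy that comes to -0.1 kcal/mol between the reactant and the product, each at its lowest located minimum, in electronic energy at ωB97M-V/def2-TZVP//B3LYP-D3(BJ)/def2-SVP in the gas phase. The climb to the saddle point comes out as a barrier of 23.7 kcal/mol above the reactant at its lowest located minimum, in electronic energy at ωB97M-V/def2-TZVP//B3LYP-D3(BJ)/def2-SVP in the gas phase. The blind forecast of 22.0 kcal/mol for the barrier in electronic energy above the reactant at its lowest located minimum at ωB97M-V/def2-TZVP//B3LYP-D3(BJ)/def2-SVP in the gas phase came out 1.7 kcal/mol too low, which counts as a hit.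

Attention turns to the forming ring bond. The closed ring has an N4-N6 distance of 1.35 Å at the product end of the path, and the optimised saddle point has an N4-N6 distance of 1.94 Å at the transition state. The forecast of 2.02 Å for N4-N6 came out 0.08 Å too long, which counts as a hit.

For the look of the transition state, the charges are IAO charges and the bond orders are of Wiberg's kind, in the IAO basis, at B3LYP-D3(BJ)/def2-SVP. N4 carries -0.33 e on N4 at the reactant end of the path and then -0.19 e on N4 at the transition state. N6 carries -0.13 e on N6 at the reactant end of the path and then -0.06 e on N6 at the transition state. Among the bonds of the closing ring, the saddle point shows an N4-N6 bond order of 0.47, a C2-N1 bond order of 1.20 and an N3-N6 bond order of 2.07. N4-N6 stands at 38% of its change in bond order. The blind forecast that the transition state would be central does not hold: the saddle point is early.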